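The two reactions, as drawn: `O=[C:6]=[CH:7]Br.COC(=O)[CH:1]=[O:9]>>COC(=O)[C@@H:1]1[C@@H:7](Br)[C:6](=O)[O:9]1` and `O=[C:6]=[CH:7]F.COC(=O)[CH:1]=[O:9]>>COC(=O)[C@@H:1]1[C@@H:7](F)[C:6](=O)[O:9]1`. Each of the two reactions drawn here, read from left to right, is a [2+2] cycloaddition of a ketene with a carbonyl compound to a beta-lactone.

One atom is swapped between the two: the bromo member has bromine on C7 of the ketene, the fluoro member has fluorine there. All the rest of the drawing is shared. Note the ketene for later: C7 carries the halogen and one hydrogen and is double-bonded to C6, and C6 is double-bonded to its own oxygen. The partner is one and the same molecule in both members, a methyl ester with an aldehyde group directly on its ester carbonyl carbon. The aldehyde carbon is C1, which carries one hydrogen and is double-bonded to O9.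

In both members, two bonds form: C7-C1 and C6-O9. C7-C6 drops to a single bond, and C1-O9 drops to a single bond. So the changed halogen sits directly on a reacting atom: C7 is one end of the new bond C7-C1. Each product is a beta-lactone, with a four-membered ring of three carbons and one oxygen. Going round that ring: C1 holds the methyl ester group, C7 holds the bromine or fluorine, C6 is the lactone carbonyl carbon, and O9 closes back to C1.

The level B3LYP-D3(BJ)/def2-SVP and the gas phase hold for every barrier here; which barrier is the lower is said only for gaps over 1.0 kcal/mol; no structure is optimised anew for the other kind of energy: geometries and harmonic frequencies are those of B3LYP-D3(BJ)/def2-SVP; the zero of both barriers is the separated molecules; 298.15 K and 1 atm, ideal gas, are the conditions of the free energies; two freely moving molecules have become one body at the saddle point, which trades translation and rotation for vibration, and the free energy counts this trade where the electronic energy does not. In electronic energy the barrier is 12.8 kcal/mol for the bromo member and 6.1 kcal/mol for the fluoro member; between the two lies a gap of 6.7 kcal/mol, the fluoro member being the lower. In free energy the calculation gives 26.7 kcal/mol for the bromo member and 20.2 kcal/mol for the fluoro member: the fluoro member has the lower one, by 6.5 kcal/mol. The bromo member's barrier moves by +13.9 kcal/mol from electronic energy to free energy, the fluoro member's by +14.1 kcal/mol; taken as the fluoro member's barrier less the bromo member's, the gap is -6.7 kcal/mol in electronic energy and -6.5 kcal/mol in free energy, a move of 0.2 kcal/mol. Among 461 counted pairs that 357 reactions of the class form, barriers move by 14.1 kcal/mol in the median, gaps by 0.3 kcal/mol, each taken without its sign; in eight of ten pairs the gap moves by 0.8 kcal/mol at most; the order that is called in electronic energy, in 338 pairs, stands in free energy in 325, is turned round in none and is too close to call in 13; the count holds this pair too. With a further pair of the class in view, the gap in electronic energy stands for the gap in free energy, give or take 0.8 kcal/mol in eight cases of ten; a single barrier is another matter: its median move, 14.1 kcal/mol, is at least twice the gap's, 0.3 kcal/mol; what is counted is how the change of the kind of energy carries through a pair, not the error of the harmonic treatment. This pair's own move of the gap, 0.2 kcal/mol, lies within the 0.8 kcal/mol of eight in ten; the order of the two holds, with the fluoro member the lower in electronic energy as in free energy.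

How often such an estimate holds was counted on some computed cases of the class; for further cases it may hold less often.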